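In `CC(=O)[N-:3][N+:9](C)=[CH2:6]` an acetyl group sits directly on N3, and N9 carries a methyl group. N3 bears the formal negative charge and N9 the formal positive charge, and a single bond joins the two nitrogens. N9 is also joined by a double bond to C6, a methylene end with only hydrogens besides. So the unit that reacts is a chain of three atoms, N3, N9 and C6, with the acetyl group at one end and a bare methylene at the other.

The other partner, `COC[CH:1]=[CH2:7]`, is a terminal alkene with no formal charge. Its double bond joins C7, a methylene end, to C1, which carries one hydrogen and a methoxymethyl group. The oxygen of that group stands one carbon away from C1.

The product is drawn as `COC[C@H:1]1[N:3](C(C)=O)[N:9](C)[CH2:6][CH2:7]1`. Reading the labels across the arrow, C6 is bonded to C7 and N3 to C1, so the two ends of the chain have added to the two ends of the alkene. Two bonds form, C6-C7 and N3-C1. C6-N9 drops to a single bond, and C7-C1 drops to a single bond. The ring of the product has five atoms, three carbons and two nitrogens, in the order C1, N3, N9, C6, C7. The labels also tell which end meets which: methylene meets methylene, and the carbon with the methoxymethyl group meets the acetylated nitrogen. In the product, then, these two groups stand on neighbouring ring atoms. C1 becomes a stereocentre, drawn with one configuration, and both formal charges are gone.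

The ring of the reacting atoms at the saddle point is endo in shape. How high is the barrier of this step?

Each number in a solvent rests on single points at the gas-phase geometries, in electronic energy at B3LYP-D3(BJ)/def2-SVP, and is set against the gas phase; the barrier is counted from the complex of the two partners; up to 0.5 kcal/mol counts as about the same. For this endo saddle point the calculation finds a barrier of 9.6 kcal/mol in the gas phase. Acetonitrile raises the barrier by 0.5 kcal/mol in the conductor-like model and raises it by 0.3 kcal/mol in SMD: both count as about the same as in the gas phase. The methoxymethyl group stays on C1 on both sides of the arrow. Toluene raises the barrier by 0.3 kcal/mol in the conductor-like model and lowers it by 0.3 kcal/mol in SMD: both count as about the same as in the gas phase. Acetonitrile and toluene leave the barrier about where the other does, 0.2 kcal/mol apart, both in the conductor-like model. The acetyl group stays on N3 and the methyl group on N9 on both sides of the arrow as well. Charges are IAO charges. The labelled atoms are N3, N9 and C6 of the three-atom chain and C1 and C7 of the alkene: C6-C7 and N3-C1 are the new bonds, and C6-N9 and C7-C1 each drop to a single bond. At the transition state the labelled atoms bear 0.20 e less charge, signs aside, than at the reactant end of the path. In every 100 steps computed alike whose labelled atoms bear over 0.10 e less charge, signs aside, at the transition state, acetonitrile in the conductor-like model lowers the barrier in 31, raises it in 33 and leaves it about the same in 36: this step belongs to the 36 with about the same barrier; in SMD acetonitrile leaves this step's barrier about the same.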